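Let us start with what is drawn. In `C[N-:5][N+:9]#[C:3]C(F)(F)F` the carbon C3 carries a trifluoromethyl group, N9 in the middle bears the formal positive charge, and N5 bears a methyl group and the formal negative charge. In `C[Se][CH:4]=[CH2:1]` the carbon C4 carries the methylselanyl group, and C1 is the plain methylene end. Two bonds form: C3-C4 is a new bond and N5-C1 is a new bond. C4-C1 drops to a single bond, and C3-N9 drops from a triple to a double bond. The product `C[Se][C@H]1CN(C)N=C1C(F)(F)F` is a ring of five atoms.

What would one say from the structures alone? The forecaster reasoned that the trifluoromethyl group should make C3 the electron-seeking end of the dipole. It reasoned that the selenium should push the alkene's filled density onto C1, so that C3 would meet the poorer end of the alkene at C4. The forecaster expected some extra cost from that pairing, but it thought the dipole reactive enough that the climb would stay low. For the reaction energy, the forecaster argued that trading multiple bonds for two new single bonds and shedding the charge separation should release plenty of energy. It expected the trifluoromethyl group and the ring to change that balance hardly at all.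

Now we need a convention: unless something else is named, an energy here is an electronic energy at ωB97M-V/def2-TZVP on geometries from B3LYP-D3(BJ)/def2-SVP in the gas phase, and a barrier is counted from the separated molecules. For the saddle point we write on the board a barrier in electronic energy above the separated molecules at ωB97M-V/def2-TZVP//B3LYP-D3(BJ)/def2-SVP in the gas phase that comes to 7.8 kcal/mol. On the height of the climb, the blind forecast of 10.0 kcal/mol for the barrier in electronic energy above the separated molecules at ωB97M-V/def2-TZVP//B3LYP-D3(BJ)/def2-SVP in the gas phase came out 2.2 kcal/mol too high. The blind forecast of -52.0 kcal/mol for the reaction energy in electronic energy between the separate, relaxed molecules of the two sides at ωB97M-V/def2-TZVP//B3LYP-D3(BJ)/def2-SVP in the gas phase came out 22.7 kcal/mol too high.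

Next we walk through the kinds of energy. With zero-point energy we have a barrier in electronic energy with zero-point energy above the separated molecules at ωB97M-V/def2-TZVP//B3LYP-D3(BJ)/def2-SVP in the gas phase that comes to 8.6 kcal/mol. The enthalpy gives a barrier in enthalpy above the separated molecules at ωB97M-V/def2-TZVP//B3LYP-D3(BJ)/def2-SVP in the gas phase that comes to 8.2 kcal/mol. Then comes a barrier in free energy (harmonic, 1 atm) above the separated molecules at ωB97M-V/def2-TZVP//B3LYP-D3(BJ)/def2-SVP in the gas phase that comes to 22.0 kcal/mol. The treatment of low modes after Grimme lets each vibration's entropy lie between that of a harmonic oscillator and that of a free rotor, closer to the rotor the softer the vibration is, while zero-point energy and enthalpy stay harmonic. With it the calculation yields a barrier in free energy (low modes after Grimme, 1 atm) above the separated molecules at ωB97M-V/def2-TZVP//B3LYP-D3(BJ)/def2-SVP in the gas phase that comes to 22.5 kcal/mol. Changing the standard state leaves us with a barrier in free energy (low modes after Grimme, 1 M) above the separated molecules at ωB97M-V/def2-TZVP//B3LYP-D3(BJ)/def2-SVP in the gas phase that comes to 20.7 kcal/mol.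

Now the same geometries at other levels: the barrier in electronic energy above the separated molecules in the gas phase, always with the saddle point and the minima on both sides as optimised at B3LYP-D3(BJ)/def2-SVP, comes to 2.7 kcal/mol at B3LYP-D3(BJ)/def2-SVP, 4.6 kcal/mol at M06-2X/6-31G(d), 2.8 kcal/mol at PBE0-D3(BJ)/def2-SVP, 6.1 kcal/mol at PBE0-D3(BJ)/def2-TZVP and 7.8 kcal/mol at ωB97M-V/def2-TZVP. Finally the medium: going from the gas phase to the SMD (solvation model based on density) continuum model of toluene at B3LYP-D3(BJ)/def2-SVP, in electronic energy, moves the barrier, counted from the separated molecules, by 0.7 kcal/mol, which counts as about the same. For the other solvent model on our board, going from the gas phase to the SMD (solvation model based on density) continuum model of acetonitrile at B3LYP-D3(BJ)/def2-SVP, in electronic energy, raises the barrier, counted from the separated molecules, by 1.6 kcal/mol.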